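`c1ccc([N+:8](=[CH2:4])[O-:3])cc1.Cl[C:6]#[CH:2]>>Cl[C:6]1=[CH:2][O:3][N:8](c2ccccc2)[CH2:4]1`

`c1ccc([N+:8](=[CH2:4])[O-:3])cc1.OC[C:6]#[CH:2]>>OC[C:6]1=[CH:2][O:3][N:8](c2ccccc2)[CH2:4]1`

The two reactions drawn here belong to one class: read from left to right, each is a 1,3-dipolar cycloaddition of a nitrone to an alkyne.

One swap separates the two drawings: C6 carries a chlorine atom in the chloro member and a hydroxymethyl group in the hydroxymethyl member. That group sits directly on a reacting atom. C6 is one end of the new bond C4-C6. The nitrone partner is the same molecule in both: N8 bears a phenyl ring and a positive formal charge, is double-bonded to the methylene carbon C4, and is single-bonded to O3, which has the negative formal charge. The other partner is a terminal alkyne in both members, with C6 triple-bonded to C2 and a hydrogen on C2.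

Note to self on the bonds, same for both members: C4-C6 forms and O3-C2 forms. C4-N8 drops to a single bond, and C6-C2 goes from triple to double. Every pair of atoms bonded on the left stays bonded on the right, and the formal charges on N8 and O3 are gone.

Each product is a neutral five-membered ring running O3, N8, C4, C6, C2, with the phenyl ring still on N8 and the double bond between C6 and C2. The chloro member's product has chlorine on C6; the hydroxymethyl member's product has the hydroxymethyl group there.

The geometries come from B3LYP-D3(BJ)/def2-SVP for both levels; either member's barrier starts from the separated molecules; no lower barrier is named where the two lie within 1.0 kcal/mol; all barriers here are electronic energies in the gas phase. At B3LYP-D3(BJ)/def2-SVP, the chloro member has a barrier of 5.7 kcal/mol and the hydroxymethyl member one of 3.1 kcal/mol: the two lie 2.6 kcal/mol apart, and the hydroxymethyl member has the lower barrier. The chloro member's barrier stands at 9.5 kcal/mol and the hydroxymethyl member's at 8.3 kcal/mol at B3LYP-D3(BJ)/def2-TZVP; between the two lies a gap of 1.2 kcal/mol, the hydroxymethyl member being the lower. The chloro member's barrier moves by +3.8 kcal/mol from B3LYP-D3(BJ)/def2-SVP to B3LYP-D3(BJ)/def2-TZVP, the hydroxymethyl member's by +5.2 kcal/mol; the gap between the two, counted as the hydroxymethyl member's barrier less the chloro member's, changes from -2.6 kcal/mol to -1.2 kcal/mol, by 1.4 kcal/mol. Among 334 counted pairs that 339 reactions of the class form, the sizes of the moves have these medians: 4.8 kcal/mol for a barrier, 0.4 kcal/mol for a gap; for eight of ten gaps the move is 0.9 kcal/mol or less; 224 of the pairs have a gap that is called at B3LYP-D3(BJ)/def2-SVP: at B3LYP-D3(BJ)/def2-TZVP the order is kept in 201 of these, turned round in none and too close to call in 23; this pair is one of those counted. Should a further pair of this class come up, the gap at B3LYP-D3(BJ)/def2-SVP carries over to B3LYP-D3(BJ)/def2-TZVP as it is, within 0.9 kcal/mol in eight cases of ten; the barriers themselves move at least twice as far: 4.8 kcal/mol in the median against 0.4 kcal/mol; none of these numbers says how accurate either level is. This pair's gap moves by 1.4 kcal/mol, beyond the allowance of 0.9 kcal/mol; the hydroxymethyl member has the lower barrier at B3LYP-D3(BJ)/def2-SVP and at B3LYP-D3(BJ)/def2-TZVP alike: the order holds.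

How often such an estimate holds was counted on some computed cases of the class; for further cases it may hold less often.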